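In `CC(C)(C)[N:5]=[N+:9]=[N-:3].FC(F)C[C:1]#[CH:7]>>CC(C)(C)[n:5]1[n:9][n:3][c:1](CC(F)F)[cH:7]1`, N5 of the azide carries a tert-butyl group, and C1 of the alkyne carries a methylene group that leads on to a difluoromethyl group. C7, the other alkyne carbon, is the terminal one and carries one hydrogen. The azide is a chain of three nitrogens, N5, N9 and N3, with a formal positive charge on the middle atom N9 and a formal negative charge on the end atom N3. The partner is a terminal alkyne, with its triple bond between C1 and C7. The two molecules add to each other, and no atom is lost. The two ends of the azide bond to the two alkyne carbons: N5-C7 forms at the terminal carbon, and N3-C1 forms at the substituted carbon. N5-N9 and N9-N3, drawn as double bonds in the azide, become ring bonds of the product, and C7-C1, the triple bond, becomes a ring bond too. The product holds a new ring of five atoms, three nitrogens and two carbons. In it, N5 bears the tert-butyl group, C1 the methylene side chain and C7 its hydrogen.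

We have computed 37 reactions of this reaction's class ourselves and counted them into a card (the numbers of one class's reactions, counted together); as drawn, each of them is a 1,3-dipolar cycloaddition of an azide to an alkyne; these reactions all pair an azide with a terminal alkyne; the card takes, of each reaction, the path that bonds the substituted carbon of the alkyne to the terminal nitrogen of the azide. What changes across the card's reactions: the group on the azide's nitrogen and the group on the methylene carbon beside a terminal triple bond; apart from that they are drawn alike. Energies are electronic energies at ωB97M-V/def2-TZVP//B3LYP-D3(BJ)/def2-SVP in the gas phase; a barrier counts from the separated molecules. From 17.6 kcal/mol to 20.5 kcal/mol run the middle eight tenths of the card's barriers; the median of all is 19.4 kcal/mol. On its own members, one left out at a time, the card's estimate errs by 0.8 kcal/mol on the mean and stays within two kcal/mol for 89% of them. For this reaction the estimate, the median of the other members, is 19.4 kcal/mol. The calculation on this reaction itself puts the barrier at 19.3 kcal/mol. This reaction's barrier falls inside the span of eight of ten of the card's barriers. The estimate stands 0.1 kcal/mol too high, which is smaller than the 0.8 kcal/mol that the card errs by on the mean. At the saddle point, in eight of ten of the card's reactions N5-C7 measures between 2.15 Å and 2.21 Å; the card's estimate is 2.18 Å, the calculated length 2.18 Å; in eight of ten of the card's reactions N3-C1 measures between 2.17 Å and 2.24 Å; the card's estimate is 2.20 Å, the calculated length 2.19 Å. The two forming bonds are equally long to within 0.03 Å, in the estimate and in the calculation.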